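`C[Si](C)(C)[N:7]=[N+:4]=[N-:8].C/[CH:2]=[CH:1]/C#N>>C[Si](C)(C)[N:7]1[N:4]=[N:8][C@H:1](C#N)[C@H:2]1C`

`C[Si](C)(C)[N:7]=[N+:4]=[N-:8].C/[CH:2]=[CH:1]/C>>C[Si](C)(C)[N:7]1[N:4]=[N:8][C@H:1](C)[C@H:2]1C`

Taken from left to right as drawn, the one reaction is a 1,3-dipolar cycloaddition of an azide to an alkene and so is the other.

Same in both: the left-hand side holds the trimethylsilyl azide `C[Si](C)(C)[N:7]=[N+:4]=[N-:8]`, with silicon on N7 and the nitrogen chain running N7, N4, N8, and an alkene with the double bond C2-C1 and a methyl group on C2. In the cyano member the alkene is `C/[CH:2]=[CH:1]/C#N`; in the methyl member it is `C/[CH:2]=[CH:1]/C`. Each right-hand side is one molecule: `C[C@@H:2]1[C@@H:1](C#N)[N:8]=[N:4][N:7]1[Si](C)(C)C` for the cyano member and `C[C@@H:2]1[C@@H:1](C)[N:8]=[N:4][N:7]1[Si](C)(C)C` for the methyl member. Each has a five-membered ring made of N7, N4, N8, C1 and C2. The bond changes are the same for both reactions. N7-C2 and N8-C1 are new bonds. N7-N4 drops to a single bond, and C2-C1 drops to a single bond. The formal charges on N4 and N8 are gone on the right-hand side. The one changed group is the substituent on C1: a cyano group in the cyano member, a methyl group in the methyl member. On the left-hand side it sits on the alkene carbon C1. On the right-hand side it sits on the ring carbon C1, now bonded to N8 and C2. That puts it directly on an atom whose bonds change, on both sides.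

For both members the reaction energy is taken between the separate, relaxed molecules of the two sides, right-hand side less left-hand side; reaction energies are ranked with their signs, the more negative being the lower, and not ranked at 1.0 kcal/mol or less apart; neither the kind of energy nor the medium changes: each number is an electronic reaction energy in the gas phase; reactants and products keep the structures optimised at B3LYP-D3(BJ)/def2-SVP, at whichever level their energy is computed. At B3LYP-D3(BJ)/def2-SVP the reaction energy of the cyano member is -15.4 kcal/mol and that of the methyl member -22.1 kcal/mol: the methyl member is lower in reaction energy by 6.7 kcal/mol. The cyano member's reaction energy at ωB97M-V/def2-TZVP amounts to -19.3 kcal/mol, the methyl member's to -25.4 kcal/mol; the two differ by 6.1 kcal/mol, with the methyl member the lower. Subtracting the cyano member's reaction energy from the methyl member's gives the energy of a formal exchange: the methyl member's reaction forwards, the cyano member's backwards. The shifts from B3LYP-D3(BJ)/def2-SVP to ωB97M-V/def2-TZVP are -3.9 kcal/mol (the cyano member) and -3.3 kcal/mol (the methyl member); that takes the difference from -6.7 kcal/mol to -6.1 kcal/mol: a change of 0.6 kcal/mol. Within the class (490 counted pairs from 505 reactions), the median sizes are 2.9 kcal/mol for the shift of a reaction energy and 0.4 kcal/mol for the change of a difference; in eight pairs out of ten the change stays at 0.9 kcal/mol or less; of 350 pairs with a lower member at B3LYP-D3(BJ)/def2-SVP, that member is still the lower at ωB97M-V/def2-TZVP in 297, the other one in 3, and the call is too close in 50; that count includes this pair. Given a further pair from this class, carry the difference at B3LYP-D3(BJ)/def2-SVP over unchanged; eight times out of ten the difference at ωB97M-V/def2-TZVP lies within 0.9 kcal/mol of that; the ranking is kept in 297 of 350 ranked pairs; for a single reaction energy the median shift is 2.9 kcal/mol, two times the difference's 0.4 kcal/mol or more; agreement between the two settings is counted; the accuracy of either level is a separate matter. For this pair the rule is off by 0.6 kcal/mol, a miss within the 0.9 kcal/mol that covers eight pairs in ten; the ranking is the same both times: the methyl member lies lower at B3LYP-D3(BJ)/def2-SVP and at ωB97M-V/def2-TZVP.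

How often such an estimate holds was counted on some computed cases of the class; for further cases it may hold less often.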